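Which bonds change in this step, how high is its barrier, and what is to be allowed for on a next step of its class?

In `[CH:9]#[N+:7][NH-:3].Fc1ccc([CH:1]=[O:4])cc1>>Fc1ccc([C@@H:1]2[NH:3][N:7]=[CH:9][O:4]2)cc1`, C9 and N3, the two ends of the three-atom chain, each bear one hydrogen atom and no other group, while C1 bears one hydrogen atom and a benzene ring, which carries a fluorine atom para to the ring carbon joined to C1. The step drawn here, read from left to right, is a 1,3-dipolar cycloaddition of a nitrile imine to a carbonyl group.

In the nitrile imine `[CH:9]#[N+:7][NH-:3]`, C9 is joined to N7 by a triple bond and N7 to N3 by a single bond; N7 carries a formal positive charge and N3 a formal negative charge. In the aldehyde `Fc1ccc([CH:1]=[O:4])cc1`, C1 is joined to O4 by a double bond, and O4 bears no other group. Two bonds form and none breaks: C9-O4 is a new bond, and N3-C1 is a new bond. C9-N7 drops to a double bond, and O4-C1 drops to a single bond. N7-N3 is drawn as a single bond on both sides of the arrow. At the saddle point the reacting atoms C1, N3, N7, C9 and O4 form a ring of five atoms. The benzene ring and its fluorine atom stand outside the reacting atoms and are drawn unchanged.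

The product `Fc1ccc([C@@H:1]2[NH:3][N:7]=[CH:9][O:4]2)cc1` has a new five-membered ring and no formal charges. In it, C1 bears four different groups and is a stereocentre, drawn in one configuration.

The geometries come from B3LYP-D3(BJ)/def2-SVP; the barriers, electronic energies in the gas phase, count from the separated molecules. +1.8 kcal/mol: by so much this step's barrier moves from B3LYP-D3(BJ)/def2-SVP, 5.3 kcal/mol, to ωB97M-V/def2-TZVP, 7.1 kcal/mol. For that change the class's median is +2.4 kcal/mol over 35 steps computed alike; eight of ten lie between +1.5 kcal/mol and +4.5 kcal/mol; this step lies inside that span. In eight of ten or more of these steps the class's median, added to the barrier at B3LYP-D3(BJ)/def2-SVP, gave the barrier at ωB97M-V/def2-TZVP to within 2.1 kcal/mol: on a next step of the class computed alike allow for that much. For this step too the sum came within the allowance: 7.7 kcal/mol, 0.6 kcal/mol from its barrier at ωB97M-V/def2-TZVP; with nothing added the two barriers lie 1.8 kcal/mol apart; this step is itself among the 35 steps counted.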